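`c1c(Oc2ccc(cc2)[C@H]2c3c(C)[n:1][n:3]([c:4]3[NH:8]C(=O)[C@@H](C)S2)-[c:7]2[cH:9]ccc[c:6]2[Br:5])cccc1`

Beside the moving bond lie a five-membered ring holding N1 and N3 and a six-membered aromatic ring attached at N3. The five-membered ring shares C4 and the neighbouring carbon with a seven-membered lactam ring, which also contains a sulfur atom and carries a phenoxyphenyl group, and H8 sits on the lactam nitrogen bonded to C4. The molecule is drawn here: `c1c(Oc2ccc(cc2)[C@H]2c3c(C)[n:1][n:3]([c:4]3[NH:8]C(=O)[C@@H](C)S2)-[c:7]2[cH:9]ccc[c:6]2[Br:5])cccc1`. The moving part is the bond N3-C7, and start and end are drawn alike. Around N3-C7, C6 bears a bromine, C9 bears a hydrogen, C4 belongs to a fused ring and N1 is bare. What happens here is a rotation around the bond between two aromatic rings, through the plane. The path runs between two minima, with one transition state between them. The origin of coordinates and energies is a neural network potential named OrbMol v2. In the flat form C4 lines up with C9, and N1 with C6. Only this passage was computed, not the one that brings C4 past C6.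

Working from the drawing alone, the forecaster saw the aryl ring hemmed in on both sides, with H8 pointing outward at it because the carbonyl was tied back into the seven-membered ring. The forecaster judged that the two rings began strongly twisted yet short of perpendicular, with some conjugation surviving and a weak attraction between H8 and the bromine or the aromatic face tilting the ring a little. This flat form was taken as the easier of the two passages, the bromine sliding past bare N1 instead of the lactam nitrogen. The forecaster counted two costs: the bromine meeting the lone pair of N1, mainly an electrostatic repulsion with moderate contact, eased by the splayed exterior angles of the five-membered ring, and H9 pressing against H8. Relief was thought to come from widening angles at C7 and N3, bending the bromine out of plane and pyramidalizing the lactam nitrogen, while regained conjugation repaid a little. On balance the forecaster settled on a moderate barrier, well below that of the opposite passage.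

The calculation then followed the bond through the passage, beginning with the geometry. The twist about N3-C7 reads 2° in the transition structure, against about 65° in the first minimum and about 70° in the second minimum. The dihedral angle C4-N3-C7-C6 is 179° in the transition state. Where C4 passes C9, the nearest approach is H8···H9 at 2.13 Å. Where N1 passes C6, N1···Br5 closes to 2.92 Å at the saddle. N3-C7 runs from 1.42 Å through 1.43 Å at the transition state to 1.42 Å. The angle C4-N3-C7 is 128° in the first minimum, 131° at the saddle and 127° in the second minimum. The potential approximates ωB97M-V/def2-TZVPD. The opening angle of the forecast can now be read against these values. For the twist at the start the forecast came to 70°, about 5° too wide. The energies follow the same path. Barriers start from the first minimum, as gas-phase electronic energy. The path crosses a saddle point 12.1 kcal/mol above the start. The path was traced from one initial conformer. The end lies at 0.5 kcal/mol against the start, which counts as level. The guess for the barrier, 8.5 kcal/mol, ended up 3.6 kcal/mol too low.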